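Question: how high is the barrier of this loss of sulfur dioxide, and what does that number mean when one saddle point can be quoted in several ways?

In the step `COC(=O)[C:9]1=[CH:5][CH:1]=[CH:10][CH2:7][S:2](=O)(=O)[CH2:6]1>>COC(=O)[C:9](/[CH:5]=[CH:1]\[CH:10]=[CH2:7])=[CH2:6].O=[S:2]=O`, the sulfur S2 carries two oxygens and sits between two methylene carbons, C6 and C7. C6 is bonded to C9, the ring carbon that bears the ester group, and C7 is bonded to C10. C5-C9 and C10-C1 are drawn double, with C1-C5 single between them.

As drawn, from left to right, this step is a cheletropic loss of sulfur dioxide from a 2,7-dihydrothiepine 1,1-dioxide to a hexa-1,3,5-triene whose middle double bond is cis along the chain.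

C7-S2 and C6-S2 both break, and S2 leaves with its two oxygens. Along the carbon chain, C7-C10 rises to a double bond, C1-C5 rises to a double bond and C9-C6 rises to a double bond; C10-C1 drops to a single bond and C5-C9 drops to a single bond.

How high does the saddle point of this step lie above the reactant? How does that figure change with the kind of energy, with the level of theory and with the medium?

For the answer, what follows is electronic energy at ωB97M-V/def2-TZVP on geometries from B3LYP-D3(BJ)/def2-SVP in the gas phase wherever nothing else is named, with each barrier counted from the reactant at its lowest located minimum. On that footing the step has a 37.7 kcal/mol barrier in electronic energy above the reactant at its lowest located minimum at ωB97M-V/def2-TZVP//B3LYP-D3(BJ)/def2-SVP in the gas phase.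

With zero-point energy included, the step shows a 35.0 kcal/mol barrier in electronic energy with zero-point energy above the reactant at its lowest located minimum at ωB97M-V/def2-TZVP//B3LYP-D3(BJ)/def2-SVP in the gas phase. Passing to enthalpy, the step has a 35.6 kcal/mol barrier in enthalpy above the reactant at its lowest located minimum at ωB97M-V/def2-TZVP//B3LYP-D3(BJ)/def2-SVP in the gas phase.

The free energy of activation is the difference in Gibbs free energy between the saddle point and the reactant, the quantity that enters the rate constant of transition state theory. The harmonic treatment of the vibrations gives a 33.7 kcal/mol barrier in free energy (harmonic, 1 atm) above the reactant at its lowest located minimum at ωB97M-V/def2-TZVP//B3LYP-D3(BJ)/def2-SVP in the gas phase. Changing the standard state in that treatment gives a 33.7 kcal/mol barrier in free energy (harmonic, 1 M) above the reactant at its lowest located minimum at ωB97M-V/def2-TZVP//B3LYP-D3(BJ)/def2-SVP in the gas phase. Treating the low modes after Grimme gives a 34.0 kcal/mol barrier in free energy (low modes after Grimme, 1 atm) above the reactant at its lowest located minimum at ωB97M-V/def2-TZVP//B3LYP-D3(BJ)/def2-SVP in the gas phase. With the standard state changed once again, the calculation arrives at a 34.0 kcal/mol barrier in free energy (low modes after Grimme, 1 M) above the reactant at its lowest located minimum at ωB97M-V/def2-TZVP//B3LYP-D3(BJ)/def2-SVP in the gas phase.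

Now the level of theory, on unchanged geometries. Keeping the structures of the saddle point and of the minima on both sides as B3LYP-D3(BJ)/def2-SVP gave them, the barrier in electronic energy above the reactant at its lowest located minimum in the gas phase is 21.0 kcal/mol at B3LYP-D3(BJ)/def2-SVP, 33.0 kcal/mol at M06-2X/6-31G(d), 35.1 kcal/mol at PBE0-D3(BJ)/def2-TZVP and 37.7 kcal/mol at ωB97M-V/def2-TZVP. Set against the geometry's own level, in electronic energy in the gas phase, the change from B3LYP-D3(BJ)/def2-SVP to M06-2X/6-31G(d)//B3LYP-D3(BJ)/def2-SVP raises the barrier, counted from the reactant at its lowest located minimum, by 12.0 kcal/mol. Likewise, in electronic energy in the gas phase, the change from B3LYP-D3(BJ)/def2-SVP to PBE0-D3(BJ)/def2-TZVP//B3LYP-D3(BJ)/def2-SVP raises the barrier, counted from the reactant at its lowest located minimum, by 14.1 kcal/mol.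

Last comes the medium. Going from the gas phase to a conductor-like polarizable continuum model of acetonitrile at B3LYP-D3(BJ)/def2-SVP, in electronic energy, raises the barrier, counted from the reactant at its lowest located minimum, by 1.7 kcal/mol. Next, going from the gas phase to the SMD (solvation model based on density) continuum model of acetonitrile at B3LYP-D3(BJ)/def2-SVP, in electronic energy, raises the barrier, counted from the reactant at its lowest located minimum, by 1.8 kcal/mol. Then, going from the gas phase to the SMD (solvation model based on density) continuum model of toluene at B3LYP-D3(BJ)/def2-SVP, in electronic energy, moves the barrier, counted from the reactant at its lowest located minimum, by 0.9 kcal/mol, which counts as about the same.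

Where does the step lead? The path has a reaction energy in electronic energy between the minima at the two ends of the path at B3LYP-D3(BJ)/def2-SVP in the gas phase that comes to 11.4 kcal/mol. It also has a reaction energy in electronic energy between the minima at the two ends of the path at ωB97M-V/def2-TZVP//B3LYP-D3(BJ)/def2-SVP in the gas phase that comes to 21.6 kcal/mol.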